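In the step `C[Si](C)(C)O/[CH:2]=[CH:8]/[CH2:3][Si:4](F)(F)F>>C[Si](C)(C)O[C@@H:2]([CH:8]=[CH2:3])[Si:4](F)(F)F`, a trimethylsilyloxy group sits on C2, and a double bond joins C2 to C8. C8 is bonded to C3, a methylene carbon, and C3 carries Si4, a silicon atom with three fluorines. The molecule holds two silicon atoms. The silicon of the trimethylsilyloxy group keeps its oxygen and its three methyl groups on both sides of the arrow, and Si4 keeps its three fluorines.

On the right-hand side Si4 stands on C2, beside the oxygen, and C3 is a terminal methylene carbon. As drawn, C2 now bears four different groups: a hydrogen, the oxygen, Si4 and C8. It is a stereocentre in the product.

As drawn, from left to right, this step is a 1,3-silyl shift of an allylsilane.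

The drawing names the bonds. Si4-C2 forms and Si4-C3 breaks. C3-C8 rises to a double bond, and C8-C2 drops to a single bond. C2, C8 and C3 make up a chain of three carbons, and Si4 stands at one end of that chain on the left of the arrow and at the other end on the right.

Now to the calculation. Unless something else is named, an energy here is an electronic energy at B3LYP-D3(BJ)/def2-SVP in the gas phase, and a barrier is counted from the minimum at the reactant end of the path. By bond order is meant the Wiberg bond order in the IAO basis. Along the path the bonds change in one stage.

What do Si4-C2 and Si4-C3 measure at a point on the climb, and at what energy? 24% of the way along the stretch of the path in which the bonds change the electronic energy at B3LYP-D3(BJ)/def2-SVP in the gas phase lies 34.8 kcal/mol above the minimum at the reactant end of the path; Si4-C2 measures 2.44 Å (bond order 0.14), Si4-C3 measures 1.89 Å (0.70).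

Where along the path does the transition state lie? The transition state comes at 55% of the stretch of the path in which the bonds change.

How far have Si4-C2 and Si4-C3 come there between them? The two forming and breaking bonds have made 54% of their change in bond order at the transition state, on average: by that measure (under 40% early, over 60% late) it is central; where it lies on the way, in per cent of the stretch, is another measure.

How high does the transition state stand? The climb comes out as a barrier of 49.2 kcal/mol at B3LYP-D3(BJ)/def2-SVP in the gas phase, in electronic energy, above the minimum at the reactant end of the path. Beside it stands a barrier of 50.2 kcal/mol at ωB97M-V/def2-TZVP//B3LYP-D3(BJ)/def2-SVP in the gas phase, in electronic energy, above the minimum at the reactant end of the path.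

What do Si4-C2 and Si4-C3 measure at a point on the far side of the transition state, and at what energy? 76% of the way along the stretch of the path in which the bonds change the electronic energy at B3LYP-D3(BJ)/def2-SVP in the gas phase lies 40.2 kcal/mol above the minimum at the reactant end of the path; Si4-C2 measures 1.96 Å (bond order 0.64), Si4-C3 measures 2.46 Å (0.15). From the point at 76% of that stretch the energy has 30.1 kcal/mol yet to fall to the minimum at the product end of the path. The step carries a 10.1 kcal/mol reaction energy at B3LYP-D3(BJ)/def2-SVP in the gas phase, in electronic energy, between the minima at the two ends of the path.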